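`CO[C:9](=[O:3])[N-:4][N+:1]#[C:7]c1cccc(C#N)c1`

On the reactant side a methoxycarbonyl group sits on N4 and a phenyl ring bearing a cyano group sits on C7, as the drawn step shows: `CO[C:9](=[O:3])[N-:4][N+:1]#[C:7]c1cccc(C#N)c1>>CO[c:9]1[o:3][c:7](-c2cccc(C#N)c2)[n:1][n:4]1`. The step drawn here, read from left to right, is a ring closure of an N-acyl nitrile imine to a 1,3,4-oxadiazole. The ring closes through the carbonyl oxygen of the alkoxycarbonyl group on nitrogen, not through that group's alkoxy oxygen. The reactant is an open chain with a formal negative charge on N4 and a formal positive charge on N1. C7 is joined to N1 by a triple bond, and N4 is joined to N1 by a single bond. C9, the carbonyl carbon, holds O3 by a double bond, and holds N4 and the methoxy oxygen by single bonds. Neither N1 nor N4 bears a hydrogen. The cyano group stands meta to the ring carbon bonded to C7. The product carries no formal charges and holds a five-membered ring. Its ring runs from C7 through O3, C9, N4 and N1 back to C7. C7-O3 is the new bond, and no bond of the reactant is gone. In a drawing of the product with localised bonds, C9-O3 drops to a single bond, N4-C9 rises to a double bond and C7-N1 drops to a double bond. In that drawing C7 carries O3, N1 and the phenyl ring, while C9 carries O3, N4 and the methoxy oxygen. The comparison is of electronic energies in the gas phase; by reaction energy is meant the difference between the reactant and the product, each at its lowest located minimum; only the level of the energy changes: the geometries are those of B3LYP-D3(BJ)/def2-SVP. At B3LYP-D3(BJ)/def2-SVP this step's reaction energy is -25.5 kcal/mol; at ωB97M-V/def2-TZVP it is -35.6 kcal/mol, a shift of -10.1 kcal/mol. In this class, with 134 steps counted, the median shift is -8.9 kcal/mol and eight of ten fall between -9.7 kcal/mol and -8.1 kcal/mol; this step, one of those counted, lies under that span. For a further step of this class, take 8.9 kcal/mol off the value at B3LYP-D3(BJ)/def2-SVP, and the result estimates its reaction energy at ωB97M-V/def2-TZVP, usually to within 0.8 kcal/mol, as far as that span reaches from the median; such a margin covers the move from one level to the other and says nothing of the error left at the second. This step by the rule: -25.5 kcal/mol less 8.9 kcal/mol comes to -34.4 kcal/mol; at ωB97M-V/def2-TZVP the calculation gives -35.6 kcal/mol; 1.2 kcal/mol apart, outside the margin.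

How often such an estimate holds was counted on some computed cases of the class; for further cases it may hold less often.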